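The bonds to be made and broken are named by the atom labels in `[CH:5]#[N+:1][CH2-:2].COC(=O)c1ccc([C:3]#[C:9]C)cc1>>COC(=O)c1ccc([C:3]2=[C:9](C)[CH2:2][N:1]=[CH:5]2)cc1`. The step drawn here, read from left to right, is a 1,3-dipolar cycloaddition of a nitrile ylide to an alkyne. Two bonds form, C5-C3 and C2-C9, and none breaks outright. The ylide `[CH:5]#[N+:1][CH2-:2]` is a chain of three atoms. C5 at one end bears one hydrogen and is triply bonded to N1, which stands in the middle with the formal positive charge. C2 at the other end is a methylene carbon with the formal negative charge. The alkyne `C[C:9]#[C:3]c1ccc(C(=O)OC)cc1` has its triple bond between C3 and C9, and its two ends differ. C3 bears a benzene ring, and that ring carries a methyl ester group at the para position. C9 bears a methyl group. The drawing pairs the ends in one definite way: C5, the end with the hydrogen, joins C3, the end with the benzene ring, and the methylene carbon C2 joins C9, the end with the methyl group. The product `COC(=O)c1ccc([C:3]2=[C:9](C)[CH2:2][N:1]=[CH:5]2)cc1` has a new five-membered ring made of C3, C9, C2, N1 and C5. In that ring C3-C9 is a double bond, nitrogen has a double bond to C5 where the ylide had its triple bond, C2 is a ring methylene, and no formal charge remains.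

Counted from the separated molecules: electronic energies, gas phase, geometries from B3LYP-D3(BJ)/def2-SVP throughout. At B3LYP-D3(BJ)/def2-SVP this step's barrier is 8.9 kcal/mol, at B3LYP-D3(BJ)/def2-TZVP 10.1 kcal/mol: a move by +1.2 kcal/mol. Its class, 415 steps computed alike, has a median of +1.6 kcal/mol for that change, with eight of ten from +1.3 kcal/mol to +2.2 kcal/mol: this step lies under the lower end of that span. The barrier at B3LYP-D3(BJ)/def2-TZVP of a next step computed alike is estimated by its barrier at B3LYP-D3(BJ)/def2-SVP with the class's median added, give or take 0.6 kcal/mol: in the class itself that held for eight of ten or more of the steps. Before anything is added, this step's two barriers stand 1.2 kcal/mol apart; adding the median gives 10.5 kcal/mol and leaves 0.4 kcal/mol: within the allowance; the allowance is the longer of the span's two sides from the median, so a step beyond the end nearer the median can still lie within the allowance. This step is itself among the 415 steps counted.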